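In `COC[C@H:4](C)[OH:3].C/[CH:9]=[N:1]/C>>COC[C:4](C)=[O:3].C[CH2:9][NH:1]C`, the bonds you have to make are H4-C9 and H3-N1, and the bonds you have to break are H4-C4 and O3-H3. As drawn, from left to right, this step is an uncatalysed transfer of two hydrogens from an alcohol to an imine.

What do you have on the left? The alcohol is `COC[C@H:4](C)[OH:3]`. Look at C4, the carbon that carries the hydroxyl group: its four substituents are O3, H4, a methyl group and a methoxymethyl group, all different, and the drawing gives this stereocentre a defined configuration. O3 has H3 as its one hydrogen. The partner, the imine, is `C/[CH:9]=[N:1]/C`, with its double bond between C9 and N1. C9 bears a methyl group and one hydrogen of its own, and N1 bears a methyl group. As drawn, those two methyl groups stand on opposite sides of the double bond. Neither molecule has a ring or a formal charge.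

Where does each hydrogen go? H4 starts on C4 and ends on C9: H4-C4 breaks and H4-C9 forms. H3 starts on O3 and ends on N1: O3-H3 breaks and H3-N1 forms. You can see that the hydrogen on carbon goes to carbon, and the hydrogen on oxygen goes to nitrogen. And what about the four heavy atoms? C4-O3 rises to a double bond, and C9-N1 drops to a single bond. On the right you find the ketone `COC[C:4](C)=[O:3]`, with no stereocentre at C4, and the secondary amine `C[CH2:9][NH:1]C`, with C9 now a methylene carbon and N1 now bearing the former H3.

The geometries come from B3LYP-D3(BJ)/def2-SVP; the barriers, electronic energies in the gas phase, count from the separated molecules. Between B3LYP/def2-SVP and B3LYP-D3(BJ)/def2-SVP this step's barrier moves by -7.1 kcal/mol: from 27.4 kcal/mol to 20.3 kcal/mol. Its class, 50 steps computed alike, has a median of -6.8 kcal/mol for that change, with eight of ten from -8.9 kcal/mol to -5.6 kcal/mol: this step lies inside that span. For a next step of this class computed alike: add the class's median to the barrier at B3LYP/def2-SVP and allow for 2.1 kcal/mol: in eight of ten or more of these steps the sum lay that near the barrier at B3LYP-D3(BJ)/def2-SVP. For this step too the sum came within the allowance: 20.6 kcal/mol, 0.3 kcal/mol from its barrier at B3LYP-D3(BJ)/def2-SVP; with nothing added the two barriers lie 7.1 kcal/mol apart; this step is itself among the 50 steps counted. This step's barrier is better taken from ωB97M-V/def2-TZVP, which on the same geometries gives 30.7 kcal/mol.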